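For the reaction `COc1ccc([C:8]#[CH:5])cc1.C[S:4][OH:9]>>COc1ccc([C:8](=[CH2:5])[S@@:4](C)=[O:9])cc1`, which bonds change, what stands at the reacting atoms, and what barrier does the step have?

C5-H9 and C8-S4 have to be made, and O9-H9 has to be broken. The step drawn here, read from left to right, is a syn addition of a sulfenic acid to an alkyne over five centres, giving the vinyl sulfoxide.

The alkyne is a benzene ring carrying a methoxy group and, para to it, an ethynyl group. Its triple bond runs between C8, the carbon attached to the ring, and C5, the terminal carbon, which bears one hydrogen. In the sulfenic acid, S4 carries a methyl group and O9, and O9 carries H9. H9 passes from O9 to C5, which becomes a methylene end in the product. S4 bonds to C8, which then bears the aryl ring, S4 and C5. C5-C8 is a triple bond in the alkyne and a double bond in the product. In the sulfoxide, S4 carries the methyl group, C8 and O9, with the sulfur-oxygen bond drawn double, and S4 is a stereocentre drawn with one configuration.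

Every structure stays as optimised in the gas phase; a solvent model changes the energy alone; barriers are told in electronic energy, at B3LYP-D3(BJ)/def2-SVP; a barrier is counted from the separated molecules. The barrier of this step is 6.3 kcal/mol in the gas phase, 8.1 kcal/mol in a conductor-like polarizable continuum model of toluene; that makes a shift of +1.8 kcal/mol. In the class as counted, 338 steps, this change of medium moves the barrier by +1.8 kcal/mol in the median; +1.4 kcal/mol to +2.1 kcal/mol covers eight of ten steps; this step is one of the counted; it lies within that span. If a further step of this class is in question, add 1.8 kcal/mol to the value in the gas phase, and the result estimates that step's barrier in the conductor-like model of toluene; the margin that goes with the estimate is 0.4 kcal/mol, the farthest that the span runs from its median; the margin is on the shift alone, not on how true the continuum model is. Put to this step, the rule gives 6.3 kcal/mol plus 1.8 kcal/mol, or 8.1 kcal/mol: to the tenth the barrier computed in the conductor-like model of toluene; had nothing been added, 1.8 kcal/mol would lie between the two.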